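Take the drawing at its word and nothing more: `C[C+]([CH:5]=[CH2:3])[C:8](c1ccccc1)=[CH2:4]>>CC1=[C:8](c2ccccc2)[CH2:4][CH2:3][CH+:5]1` asks for one new bond, and that bond is C3-C4. Nothing else joins, and no atom leaves. Three drawn bonds change as well: C3-C5 drops to a single bond, C8-C4 drops to a single bond, and the bond between C8 and the methyl-bearing carbon rises to a double bond. Count the atoms to check this. On the left the positive charge stands on the unlabelled carbon that bears the methyl group. That carbon is joined to C5 and to C8. C5 carries a double bond to the methylene end C3; C8 carries the phenyl group and a double bond to the methylene end C4. On the right, C3 and C4 are joined, and the ring holds five atoms: C3, C4, C8, C5 and the carbon with the methyl group. The double bond of that ring lies between C8 and the methyl-bearing carbon, and the positive charge now stands on C5. The phenyl group stays on C8 and the methyl group stays on its carbon, so neither substituent moves.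

As drawn, from left to right, this step is a 4 pi electrocyclic ring closure of a pentadienyl cation.

A name is no evidence, and the atoms still have to be followed along the path. Every figure needs its terms stated. The level is B3LYP-D3(BJ)/def2-SVP in the gas phase and the energies are given in electronic energy, unless something else is named; a barrier is counted from the minimum at the reactant end of the path. Charges are IAO charges and bond orders are Wiberg bond orders in the IAO basis.

The two methylene ends are the atoms to watch, C3 and C4. How long is C3-C4 near the start of the stretch in which the bonds change? 2% into the stretch of the path in which the bonds change, the electronic energy at B3LYP-D3(BJ)/def2-SVP in the gas phase stands at 1.7 kcal/mol above the minimum at the reactant end of the path; C3-C4 is 2.75 Å long (bond order 0.14).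

The transition state is the next thing to pin down. Where does it lie on the way? The transition state comes at 32% of the stretch of the path in which the bonds change. How high does it stand above the reactant minimum? The calculation finds a barrier of 3.4 kcal/mol in electronic energy above the minimum at the reactant end of the path at B3LYP-D3(BJ)/def2-SVP in the gas phase. Beside that stands a barrier of 3.8 kcal/mol in electronic energy above the minimum at the reactant end of the path at ωB97M-V/def2-TZVP//B3LYP-D3(BJ)/def2-SVP in the gas phase. How far has the bond change come at that transition state? Judged by how far the bond change has come at the transition state, 23% (under 40% early, over 60% late), the transition state is early; the per cent of the stretch says where it lies on the way, which is another measure. The path has a single stage.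

Now C3-C4 again, the one new bond. At what point of the stretch has it made half of its change? C3-C4 reaches half of its change at 54% of the stretch of the path in which the bonds change. Does the distance between C3 and C4 look like a bond yet, further along the stretch? 75% into the stretch of the path in which the bonds change, the electronic energy at B3LYP-D3(BJ)/def2-SVP in the gas phase stands at 12.1 kcal/mol below the minimum at the reactant end of the path; C3-C4 is 1.86 Å long (bond order 0.79). At 75% of that stretch the path is not yet at its end: the energy there lies 23.0 kcal/mol above the minimum at the product end of the path. The step has a reaction energy in electronic energy between the minima at the two ends of the path at B3LYP-D3(BJ)/def2-SVP in the gas phase that comes to -35.1 kcal/mol.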